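Which bonds have to be made and broken to get from one side to the other of `O=[N+]([O-])c1cccc([C:5](/[CH:1]=[CH:3]\[CH:2]=[CH2:9])=[O:4])c1>>O=[N+]([O-])c1cccc([C:5]2=[CH:1][CH:3]=[CH:2][CH2:9][O:4]2)c1`?

The step drawn here, read from left to right, is a 6 pi electrocyclic ring closure.

One bond is new on the product side: C9-O4, which joins the end carbon of the chain to the carbonyl oxygen. No link between two atoms is gone. What else has to be redrawn? C5-O4, C3-C1 and C9-C2 each drop to a single bond, and C1-C5 and C2-C3 each rise to a double bond.

What is the molecule on the left? It is an aryl ketone whose carbonyl carbon, C5, bears an open dienyl chain of four carbons. That chain ends in the methylene carbon C9, and C3-C1 is drawn cis.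

And the molecule on the right? It is a pyran: a six-membered ring with one oxygen atom in it and one saturated carbon, a methylene carbon bonded to that oxygen.

What sits at the reacting atoms? C5 carries the aryl group, a benzene ring with a nitro group meta to the point of attachment. C1, C3 and C2 carry one hydrogen each, C9 carries two, and O4 carries no substituent.

In this class one molecule becomes another; everything here is at B3LYP-D3(BJ)/def2-SVP in the gas phase, the geometries and harmonic frequencies too; both reaction energies are differences between the reactant and the product, each at its lowest located minimum, product side less reactant side. This step's reaction energy: -1.2 kcal/mol in electronic energy, 0.3 kcal/mol with zero-point energy; the correction is +1.5 kcal/mol. Zero-point energy is what vibrations hold even at absolute zero; no molecule is gained or lost here, so the correction reflects stiffer or softer vibrations, not more or fewer of them. Class aside, over 14,077 computed steps in which one molecule becomes another, none larger than 26 non-hydrogen atoms, the correction has a median of 0.0 kcal/mol, and four in five lie between -0.9 kcal/mol and +1.8 kcal/mol; without a class to go by, the estimate is the electronic reaction energy itself, give or take 1.8 kcal/mol. Among 178 counted steps of this class the median correction is +1.9 kcal/mol; +1.6 kcal/mol to +2.1 kcal/mol holds four in five; this step's own correction lies under that range. The finer rule puts the reaction energy with zero-point energy of a further step of the class at its electronic reaction energy plus 1.9 kcal/mol, margin 0.3 kcal/mol (how far that range reaches from its median); such a margin covers the correction alone and says nothing of how accurate either reaction energy is. On this step the coarser rule adds nothing: -1.2 kcal/mol against 0.3 kcal/mol computed, 1.5 kcal/mol apart, inside the coarser rule's margin of 1.8 kcal/mol. With the class's median instead, -1.2 kcal/mol plus 1.9 kcal/mol makes 0.7 kcal/mol, 0.4 kcal/mol away from the computed 0.3 kcal/mol, outside the class's margin of 0.3 kcal/mol; on this step the class's rule is the closer of the two.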